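What could the forecaster see? The structures: `C[C:8](C)([CH:1]=O)[C:7](C)(C)[NH2:5]>>C[C:8](C)=[C:7](C)C.O=[CH:1][NH2:5]`. It also had the list of bonds that change, and nothing from the calculation: no energy, no distance, no bond order.

The drawing alone says a good deal. C8 bears two methyl groups and the aldehyde carbon C1. C7 bears two methyl groups and the amine nitrogen N5, and C7 and C8 are bonded to each other. In the same step N5-C1 forms, C8-C1 breaks and C7-N5 breaks, while C7-C8 rises to a double bond. The formyl carbon therefore moves from C8 to N5, and the products are an alkene and an amide. At the transition state C7, C8, C1 and N5 make a ring of four atoms. Three things remain to be asked: how high the pass lies, how long the changing bonds are at the top, and where along the path the top stands.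

The forecaster reasoned that a ring of four would be geometrically awkward and poorly served by orbital overlap. It expected the amine lone pair and the electrophilic aldehyde carbon to give the forming bond a favourable polar character. It thought the two fully substituted centres should repay part of the cost on flattening toward the alkene. The forecaster judged that these helps would take the barrier below that of a bare four-centre shift. The forecaster reasoned that the polar pairing should carry N5-C1 ahead of the two cleavages, so N5-C1 should already be fairly short at the saddle point while C8-C1 should be clearly stretched. It judged that an alkene and an amide would be comfortable products and that the transition state should sit midway.

Does a saddle point link these structures at all? The calculation locates one, with a single imaginary frequency of 512i cm-1. How high does it stand? Unless something else is named, an energy here is an electronic energy at ωB97M-V/def2-TZVP on geometries from B3LYP-D3(BJ)/def2-SVP in the gas phase, and a barrier is counted from the minimum at the reactant end of the path. With the saddle point and the minima on both sides kept as optimised at B3LYP-D3(BJ)/def2-SVP, the barrier in electronic energy above the minimum at the reactant end of the path in the gas phase comes to 50.3 kcal/mol at B3LYP-D3(BJ)/def2-SVP, 56.2 kcal/mol at M06-2X/def2-TZVP and 55.5 kcal/mol at ωB97M-V/def2-TZVP. The blind forecast of 48.0 kcal/mol for the barrier in electronic energy above the minimum at the reactant end of the path at ωB97M-V/def2-TZVP//B3LYP-D3(BJ)/def2-SVP in the gas phase lies 7.5 kcal/mol under the calculated value.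

What of the forming bond? The optimised structure has N5-C1 measuring 1.54 Å at the transition state, against N5-C1 measuring 1.36 Å at the product end of the path. The blind forecast of 1.70 Å for N5-C1 at the transition state is 0.16 Å longer than the calculated value.

And the bond that C1 leaves? The path opens with C8-C1 measuring 1.53 Å at the reactant end of the path and reaches C8-C1 measuring 1.78 Å at the transition state. The forecast of 2.05 Å for C8-C1 is 0.27 Å longer than the calculated value.

What about the second breaking bond? It runs from C7-N5 measuring 1.47 Å at the reactant end of the path to C7-N5 measuring 2.06 Å at the transition state.

Which of these stretches carries the motion across the top? C7-N5 makes up 57% of the stretching of the three forming and breaking bonds in the imaginary mode. C8-C1 makes up 38% of the stretching of the three forming and breaking bonds in the imaginary mode, and N5-C1 makes up 6% of the stretching of the three forming and breaking bonds in the imaginary mode.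

Distances need a second measure beside them. Bond orders are Wiberg bond orders in the IAO basis and charges are IAO charges, at B3LYP-D3(BJ)/def2-SVP. On that scale, how far has each bond come? The saddle point carries a bond order of 0.83 for N5-C1 at the transition state and a bond order of 0.61 for C8-C1. It also carries a bond order of 0.37 for C7-N5 and a bond order of 1.16 for C7-C8. N5-C1 has made 66% of its change in bond order, and C8-C1 has made 36% of its change in bond order. C7-N5 has made 63% of its change in bond order.

Where along the path, then, does the top stand? On average the three forming and breaking bonds stand at 55% of their change in bond order. The blind forecast that the transition state would be central holds: the saddle point is central.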